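What barrier does the calculation give for the loss of carbon dioxide from `N#CC[C@H:4]1[CH2:6][C:1](=O)[O:2]1`, and how far does that number differ from level to level?

The drawn molecule holds a ring of four atoms: C1, O2, C4 and C6. C1 is the carbonyl carbon; besides its exocyclic oxygen it is bonded to the ring oxygen O2 and to the ring methylene carbon C6. C4 is bonded to O2 and to C6, and it carries one hydrogen and a side chain, a methylene group that bears the cyano group. The bonds of the cyano group stay as drawn on both sides of the reaction.

Comparing the two sides, C6-C1 breaks and C4-O2 breaks. C6-C4 rises to a double bond, and O2-C1 rises to a double bond. The two products are `C=CCC#N` and `O=C=O`.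

The saddle point and the minima on both sides were optimised at B3LYP-D3(BJ)/def2-SVP, and each further level is a single point on those geometries. How high is the saddle point above the reactant? What does each further level give? By how much does each differ from the level of the geometries?

What follows is electronic energy at B3LYP-D3(BJ)/def2-SVP in the gas phase wherever nothing else is named, with each barrier counted from the reactant at its lowest located minimum. For this step the calculation finds a barrier of 40.7 kcal/mol in electronic energy above the reactant at its lowest located minimum at B3LYP-D3(BJ)/def2-SVP in the gas phase. The single point with a second basis set yields a barrier of 40.3 kcal/mol in electronic energy above the reactant at its lowest located minimum at B3LYP-D3(BJ)/6-31G(d)//B3LYP-D3(BJ)/def2-SVP in the gas phase. The single point with another functional and another basis set yields a barrier of 45.9 kcal/mol in electronic energy above the reactant at its lowest located minimum at M06-2X/6-311+G(d,p)//B3LYP-D3(BJ)/def2-SVP in the gas phase.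

Where do the products stand relative to the reactant? The geometries' own level assigns the step a reaction energy of -9.2 kcal/mol in electronic energy between the separate, relaxed molecules of the two sides at B3LYP-D3(BJ)/def2-SVP in the gas phase. With the second basis set, the step has a reaction energy of -6.8 kcal/mol in electronic energy between the separate, relaxed molecules of the two sides at B3LYP-D3(BJ)/6-31G(d)//B3LYP-D3(BJ)/def2-SVP in the gas phase. The remaining level assigns it a reaction energy of -9.4 kcal/mol in electronic energy between the separate, relaxed molecules of the two sides at M06-2X/6-311+G(d,p)//B3LYP-D3(BJ)/def2-SVP in the gas phase.

How far does each single point stand from the barrier at the level of the geometries? Taking the levels in the same order, in electronic energy in the gas phase, the change from B3LYP-D3(BJ)/def2-SVP to B3LYP-D3(BJ)/6-31G(d)//B3LYP-D3(BJ)/def2-SVP moves the barrier, counted from the reactant at its lowest located minimum, by 0.4 kcal/mol, which counts as about the same. For the remaining level, in electronic energy in the gas phase, the change from B3LYP-D3(BJ)/def2-SVP to M06-2X/6-311+G(d,p)//B3LYP-D3(BJ)/def2-SVP raises the barrier, counted from the reactant at its lowest located minimum, by 5.2 kcal/mol.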